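To make and to break, reading off `CC/[C:8](=[N:9]\C)[O:3][c:5]1ccccc1>>CC[C:8]([N:9](C)[c:5]1ccccc1)=[O:3]`: C5-N9 forms and C5-O3 breaks, and with that the phenyl ring moves from O3 over to N9. The starting molecule is an imidate with C8 as its central carbon. C8 carries an ethyl group, a double bond to N9 and a single bond to O3. N9 carries a methyl group, and in the drawing that methyl group stands on the same side of the double bond as the ethyl group, with O3 on the opposite side. O3 links C8 to C5, the ring carbon that travels. The ring has no substituent of its own: the two ring carbons next to C5 and the three beyond them each carry hydrogen. In the product, an amide, O3-C8 rises to a double bond and C8-N9 drops to a single bond. N9 now bears three carbons, namely C8, the methyl group and C5, while O3 is a carbonyl oxygen bound to C8 alone.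

For this reaction's class there is a card (the numbers of one class's reactions, counted together), made from 54 reactions that we computed ourselves; as drawn, each is a Chapman rearrangement; these reactions all start from an imidate with an aromatic ring on its oxygen and a carbon group on its nitrogen. The setting: electronic energy, ωB97M-V/def2-TZVP//B3LYP-D3(BJ)/def2-SVP, the gas phase; a barrier is measured from the minimum at the reactant end of the path. The card's barriers: median 44.4 kcal/mol; eight in ten from 39.5 kcal/mol to 46.8 kcal/mol. Tried on its own members, each left out in turn, the median of the others misses the calculated barrier by 2.8 kcal/mol on the mean; 39% of these estimates lie within two kcal/mol. Without this reaction in the count the card's median, its estimate, is 44.4 kcal/mol. This reaction's barrier from the calculation itself is 40.9 kcal/mol. This barrier lies inside the span in which eight of ten of the card's barriers lie. The estimate missed by 3.5 kcal/mol, too high; that is larger than the card's mean error of 2.8 kcal/mol. At the saddle point, for C5-N9 eight of ten of the card's reactions have 1.80 Å to 1.93 Å, the card estimates 1.89 Å, and the calculation gives 1.83 Å; for C5-O3 eight of ten of the card's reactions have 1.68 Å to 1.82 Å, the card estimates 1.78 Å, and the calculation gives 1.71 Å.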